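At the reactant end of the path, before any bond has started to change, everything that takes part is one neutral molecule, `C[C:5]1=[CH:2][C@H:6](c2ccccc2)[N:8]=[N:1][CH2:7]1`. The whole change, with the same labels on both sides, is `C[C:5]1=[CH:2][C@H:6](c2ccccc2)[N:8]=[N:1][CH2:7]1>>C[C:5](/[CH:2]=[CH:6]\c1ccccc1)=[CH2:7].[N:8]#[N:1]`. The step drawn here, read from left to right, is a retro-Diels-Alder loss of dinitrogen from a 3,6-dihydropyridazine to a diene.

Read around the reactant, the six ring atoms run C5, C2, C6, N8, N1, C7 and back to C5. Four of them are carbon and two are nitrogen. The two nitrogens stand next to each other, joined by the double bond N1-N8, and neither carries a substituent. Each has one carbon neighbour in the ring: N8 is bonded to C6, and N1 is bonded to C7. The ring's carbon-carbon double bond is C2-C5. C6 is attached to its C2 end and C7 to its C5 end, so each carbon that holds a nitrogen sits directly beside that double bond.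

The groups on these atoms differ from one side of the ring to the other. C6 bears a phenyl group and one hydrogen, and it is the stereocentre of the molecule. C7 is a methylene carbon, with two hydrogens and no other group. C5 bears a methyl group, and C2 bears one hydrogen. The phenyl group therefore stands on one of the carbons that give up a nitrogen, while the methyl group stands on the alkene carbon next to the other one.

Two bonds break, C6-N8 and C7-N1. The ring is thereby opened in two places, and it falls into two molecules. The remaining bonds between the reacting atoms change in order. C6-C2 rises to a double bond. C5-C7 rises to a double bond. C2-C5 drops to a single bond. N1-N8 rises to a triple bond, and the two nitrogens leave as dinitrogen. The four carbons stay joined as an open chain, C7, C5, C2, C6, which is the diene of the product. C7 ends it as a terminal methylene group, the methyl group stays on the inner carbon C5, and the phenyl group stays on the opposite end, C6, which has ceased to be a stereocentre.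

At B3LYP-D3(BJ)/def2-SVP in the gas phase: electronic energies, counted from the minimum at the reactant end of the path; a bond's progress is the share made of its change in Wiberg bond order between the path's two ends. The barrier comes to 10.3 kcal/mol, the reaction energy to -32.0 kcal/mol. At the saddle point C6-N8 measures 1.97 Å (bond order 0.49) and C7-N1 measures 1.74 Å (bond order 0.65). At the saddle point the two breaking bonds have come 39% of their way on the mean; its class, 274 steps computed alike, has a median of 38%, with eight of ten from 35% to 41%: this step lies inside that span. Cut in two at their median reaction energy, -31.5 kcal/mol, these steps stand so: the more downhill half has its saddle points at a median of 38%, the other half at 39%: within a point of each other: in this class the two halves do not part; this step is of the more downhill half. Its class beside two others computed alike, in the order of their median reaction energies; each gives that median and the median of how far the bonds have come at the saddle points: this step's class, 274 steps: -31.5 kcal/mol, 38%; a Claisen-type [3,3]-sigmatropic rearrangement of an allyl vinyl or allyl aryl ether, sulfide or amine, 2,117 steps: -16.3 kcal/mol, 44%; a 1,5-shift of an acyl group between the two oxygens of an enol ester of a 1,3-dicarbonyl compound, 73 steps: +0.3 kcal/mol, 50%. In this step's class the bonds have come within 3 points of the class's median in eight of ten or more of the steps: so much to allow for on a next step of the class.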